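`CC(=O)[N-:2][N+:4](C)=[CH2:9].c1coc(C[C:1]#[CH:5])n1>>CC(=O)[N:2]1[N:4](C)[CH2:9][C:1](Cc2ncco2)=[CH:5]1`

`CC(=O)[N-:2][N+:4](C)=[CH2:9].FC(F)(F)C[C:1]#[CH:5]>>CC(=O)[N:2]1[N:4](C)[CH2:9][C:1](CC(F)(F)F)=[CH:5]1`

As drawn, from left to right, either reaction is a 1,3-dipolar cycloaddition of an azomethine imine to an alkyne.

One group differs between the two drawings: the oxazol-2-yl member has an oxazol-2-yl ring on the side chain of the alkyne, and the trifluoromethyl member has a trifluoromethyl group in that place. Everything else is shared. The azomethine imine is the same molecule in both: N2 carries an acetyl group and the formal negative charge, N4 carries a methyl group and the formal positive charge, and N4 is double-bonded to the methylene carbon C9. The alkyne is terminal: C5 bears a hydrogen, C1 bears a methylene carbon, and that methylene bears the varied group. The oxazol-2-yl ring is five-membered, with one oxygen and one nitrogen, and it is attached through the carbon between those two.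

Bonds, the same for both members: C9-C1 forms and N2-C5 forms. The methylene end of the azomethine imine joins the inner alkyne carbon, and the acetylated nitrogen joins the terminal one. Nothing breaks as drawn: C9-N4 drops to a single bond, and C1-C5 goes from triple to double.

The varied group stands on no reacting atom: a single methylene carbon separates it from C1, and C5 lies beyond C1.

Each product is a neutral five-membered ring. Going round it, the atoms run N2, N4, C9, C1, C5, with the double bond between C1 and C5. The acetyl group stays on N2, the methyl group on N4, and C1 keeps the side chain with its varied group.

The zero of both barriers is the separated molecules; gaps of 1.0 kcal/mol or less are left uncalled; the barriers are given in electronic energy, all of them at B3LYP-D3(BJ)/def2-SVP; each structure is the one optimised in the gas phase, with the solvent model added by a single-point calculation.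

In the gas phase, the oxazol-2-yl member has a barrier of 5.3 kcal/mol and the trifluoromethyl member one of 6.6 kcal/mol; between the two lies a gap of 1.3 kcal/mol, the oxazol-2-yl member being the lower.

For the oxazol-2-yl member the barrier in a conductor-like polarizable continuum model of toluene is 7.5 kcal/mol, for the trifluoromethyl member it is 8.4 kcal/mol, a gap of 0.9 kcal/mol: too close to call.

The oxazol-2-yl member's barrier moves by +2.2 kcal/mol from the gas phase to the conductor-like model of toluene, the trifluoromethyl member's by +1.8 kcal/mol; the trifluoromethyl member's barrier less the oxazol-2-yl member's makes a gap of +1.3 kcal/mol before the change and of +0.9 kcal/mol after, a move of 0.4 kcal/mol.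

Taking the counted pairs of the class together, 150 pairs of 171 reactions, a single barrier moves by a median of 1.8 kcal/mol, the gap of a pair by a median of 0.3 kcal/mol, signs left aside; eight of ten gaps stay within 0.7 kcal/mol; where the gap is called in the gas phase, in 104 pairs, the order holds in the conductor-like model of toluene in 92, turns in none and is too close to call in 12; this pair is among those counted.

As for a further pair of this class, the gap in the conductor-like model of toluene is usually found within 0.7 kcal/mol of the gap in the gas phase; the barriers themselves move at least twice as far: 1.8 kcal/mol in the median against 0.3 kcal/mol; the 0.7 kcal/mol comes from the spread of the gaps' moves and says nothing of the error of the continuum model.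

Worked on this pair: a move of 0.4 kcal/mol, within the allowance of 0.7 kcal/mol; the order of the two is called in the gas phase and too close to call in the conductor-like model of toluene.

How often such an estimate holds was counted on some computed cases of the class; for further cases it may hold less often.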